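Here is the step as drawn, and I want you to read it before anything else: `C[C:8](=[CH2:5])[CH2:4][S@@:6](C)=[N:2]C(=O)C#N>>C[C:8]([CH2:5][N:2](C(=O)C#N)[S:6]C)=[CH2:4]`. What sits on the reacting atoms? Start at S6. It carries a methyl group, it is doubly bonded to N2, and its third bond goes to C4. N2 in turn carries a carbonyl group that bears a cyano group. C4 is a methylene next to C8, and C8 holds a methyl group and a double bond to the methylene end C5.

Now put the two sides next to each other. What has to change? C5-N2 forms and C4-S6 breaks, while C8-C4 rises to a double bond and C5-C8 and S6-N2 each drop to a single bond. S6 keeps its methyl group and stays on N2. The step drawn here, read from left to right, is a [2,3] rearrangement of an allyl sulfilimine to an N-allyl sulfenamide.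

The saddle point and the minima on both sides of it were optimised at B3LYP-D3(BJ)/def2-SVP. Every other level you meet today is a single point on those structures. So what are your open questions? How high is the barrier? What does each level give for it? And how far does each stand from the geometry's own level? Energies are given in electronic energy at B3LYP-D3(BJ)/def2-SVP in the gas phase and a barrier is counted from the reactant at its lowest located minimum, unless something else is named.

The geometry's own level gives a barrier of 15.7 kcal/mol in electronic energy above the reactant at its lowest located minimum at B3LYP-D3(BJ)/def2-SVP in the gas phase. One basis set on, the calculation gives a barrier of 19.4 kcal/mol in electronic energy above the reactant at its lowest located minimum at B3LYP-D3(BJ)/def2-TZVP//B3LYP-D3(BJ)/def2-SVP in the gas phase. Turn to a second functional, and you have a barrier of 19.6 kcal/mol in electronic energy above the reactant at its lowest located minimum at PBE0-D3(BJ)/def2-SVP//B3LYP-D3(BJ)/def2-SVP in the gas phase. A third functional comes in two basis sets. With the one you have already met, it gives a barrier of 22.0 kcal/mol in electronic energy above the reactant at its lowest located minimum at ωB97X-D/def2-SVP//B3LYP-D3(BJ)/def2-SVP in the gas phase. With the other, you read a barrier of 23.5 kcal/mol in electronic energy above the reactant at its lowest located minimum at ωB97X-D/6-311+G(d,p)//B3LYP-D3(BJ)/def2-SVP in the gas phase.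

Now the far end of the path. Where does the product lie? Start again from the geometry's own level, with a -26.2 kcal/mol reaction energy in electronic energy between the reactant and the product, each at its lowest located minimum at B3LYP-D3(BJ)/def2-SVP in the gas phase. The next basis set gives a -16.8 kcal/mol reaction energy in electronic energy between the reactant and the product, each at its lowest located minimum at B3LYP-D3(BJ)/def2-TZVP//B3LYP-D3(BJ)/def2-SVP in the gas phase. The second functional gives a -25.5 kcal/mol reaction energy in electronic energy between the reactant and the product, each at its lowest located minimum at PBE0-D3(BJ)/def2-SVP//B3LYP-D3(BJ)/def2-SVP in the gas phase. The third functional gives a -28.0 kcal/mol reaction energy in electronic energy between the reactant and the product, each at its lowest located minimum at ωB97X-D/def2-SVP//B3LYP-D3(BJ)/def2-SVP in the gas phase. Its other basis set gives a -22.8 kcal/mol reaction energy in electronic energy between the reactant and the product, each at its lowest located minimum at ωB97X-D/6-311+G(d,p)//B3LYP-D3(BJ)/def2-SVP in the gas phase.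

Back to the barrier, then. How wide is each gap to the geometry's own level? Go through them in the order you have just heard. Take the next basis set: set against B3LYP-D3(BJ)/def2-SVP, B3LYP-D3(BJ)/def2-TZVP//B3LYP-D3(BJ)/def2-SVP raises the barrier, counted from the reactant at its lowest located minimum, by 3.7 kcal/mol; both barriers are in electronic energy in the gas phase. Take the second functional: set against B3LYP-D3(BJ)/def2-SVP, PBE0-D3(BJ)/def2-SVP//B3LYP-D3(BJ)/def2-SVP raises the barrier, counted from the reactant at its lowest located minimum, by 3.9 kcal/mol; both barriers are in electronic energy in the gas phase. Take the third functional: set against B3LYP-D3(BJ)/def2-SVP, ωB97X-D/def2-SVP//B3LYP-D3(BJ)/def2-SVP raises the barrier, counted from the reactant at its lowest located minimum, by 6.3 kcal/mol; both barriers are in electronic energy in the gas phase. And take its other basis set: set against B3LYP-D3(BJ)/def2-SVP, ωB97X-D/6-311+G(d,p)//B3LYP-D3(BJ)/def2-SVP raises the barrier, counted from the reactant at its lowest located minimum, by 7.8 kcal/mol; both barriers are in electronic energy in the gas phase.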